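`CC(=O)[c:9]1nc[cH:8][n:4][n:7]1.COC(=O)CC[C:6]#[CH:2]`

We look at the six-membered ring on the left of the board. C9 carries an acetyl group and has N7 as a ring neighbour. C8, the ring atom opposite C9, carries a hydrogen and has N4 as a ring neighbour, and N4 and N7 are bonded to each other. On the alkyne, C6 carries a two-carbon chain that ends in a methyl ester, and C2 carries a hydrogen. We write the whole reaction down: `CC(=O)[c:9]1nc[cH:8][n:4][n:7]1.COC(=O)CC[C:6]#[CH:2]>>COC(=O)CC[c:6]1[c:9](C(C)=O)nc[cH:8][cH:2]1.[N:4]#[N:7]`

Two bonds form, C9-C6 and C8-C2. Two bonds break, C9-N7 and N4-C8, and the pair N4 and N7 leaves as dinitrogen. In the new ring the acetyl group and the ester chain stand on neighbouring carbons.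

We work from one set of structures: the saddle point and the minima on both sides are optimised at B3LYP-D3(BJ)/def2-SVP, and every other level is a single point on those structures. As drawn, from left to right, this step is a Diels-Alder reaction of a triazine or pyridazine with an alkyne in which dinitrogen leaves in the same kinetic step. From the saddle point the path followed at this level leads down to the aromatic ring and dinitrogen and passes the bicyclic adduct's geometry without stopping at a minimum.

What happens to the barrier of this one saddle point when we change the level? How far does each level shift it, and how high does it then stand? We fix our convention before any energy goes on the board: unless something else is named, barriers are counted from the separated molecules and given in electronic energy, in the gas phase, at B3LYP-D3(BJ)/def2-SVP.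

We take the other levels one at a time, beginning with the one that keeps the basis set. From B3LYP-D3(BJ)/def2-SVP to B3LYP/def2-SVP//B3LYP-D3(BJ)/def2-SVP the barrier, counted from the separated molecules, rises by 11.1 kcal/mol; both barriers are in electronic energy in the gas phase. Now we change the basis set alone, and from B3LYP-D3(BJ)/def2-SVP to B3LYP-D3(BJ)/6-31G(d)//B3LYP-D3(BJ)/def2-SVP the barrier, counted from the separated molecules, falls by 1.1 kcal/mol; both barriers are in electronic energy in the gas phase. The last level differs in both functional and basis set, and from B3LYP-D3(BJ)/def2-SVP to ωB97M-V/def2-TZVP//B3LYP-D3(BJ)/def2-SVP the barrier, counted from the separated molecules, rises by 5.0 kcal/mol; both barriers are in electronic energy in the gas phase.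

Now we write up the barriers themselves, in the same order. Keeping the structures of the saddle point and of the minima on both sides as B3LYP-D3(BJ)/def2-SVP gave them, the barrier in electronic energy above the separated molecules in the gas phase is 17.1 kcal/mol at B3LYP-D3(BJ)/def2-SVP, 28.2 kcal/mol at B3LYP/def2-SVP, 16.0 kcal/mol at B3LYP-D3(BJ)/6-31G(d) and 22.1 kcal/mol at ωB97M-V/def2-TZVP.

That leaves the two ends of the path, the products against the reactants. What does each level give there? We begin at the level of the structures, with a reaction energy that comes to -105.3 kcal/mol in electronic energy between the separate, relaxed molecules of the two sides at B3LYP-D3(BJ)/def2-SVP in the gas phase. Beside it we write a reaction energy that comes to -99.7 kcal/mol in electronic energy between the separate, relaxed molecules of the two sides at B3LYP/def2-SVP//B3LYP-D3(BJ)/def2-SVP in the gas phase. Next comes a reaction energy that comes to -105.3 kcal/mol in electronic energy between the separate, relaxed molecules of the two sides at B3LYP-D3(BJ)/6-31G(d)//B3LYP-D3(BJ)/def2-SVP in the gas phase. We close this column with a reaction energy that comes to -105.6 kcal/mol in electronic energy between the separate, relaxed molecules of the two sides at ωB97M-V/def2-TZVP//B3LYP-D3(BJ)/def2-SVP in the gas phase.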